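Which bonds change in `C1CO[B:5]([CH2:1][CH:8]=[CH2:7])O1.C=C[CH:3]=[O:6]>>C=C[C@@H:3]([CH2:7][CH:8]=[CH2:1])[O:6][B:5]1OCCO1`, and what does each molecule become?

C7-C3 and B5-O6 have to be made, and C1-B5 has to be broken. As drawn, from left to right, this step is an allylboration of an aldehyde.

Take the left side. `C1CO[B:5]([CH2:1][CH:8]=[CH2:7])O1` is a boronic ester: B5 sits in a five-membered ring with two oxygens and two methylene carbons, and its third bond runs to C1, the methylene end of an allyl group whose double bond lies between C8 and C7. `C=C[CH:3]=[O:6]` is acrolein: C3 is the aldehyde carbon, double-bonded to O6, and it carries one hydrogen and a vinyl group.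

On the right side stands one molecule, `C=C[C@@H:3]([CH2:7][CH:8]=[CH2:1])[O:6][B:5]1OCCO1`, a borate ester. C3 is bonded to four different partners, namely hydrogen, O6, the vinyl group and C7, and it is a stereocentre, drawn as one configuration. O6-C3 drops to a single bond, O6 links C3 to B5, and B5 carries three oxygens. In the former allyl unit, C7-C8 drops to a single bond and C8-C1 rises to a double bond, with C1 as the terminal methylene.

The energies are electronic, in the gas phase; both levels are run on one set of geometries, from B3LYP-D3(BJ)/def2-SVP; a reaction energy is the difference between the separate, relaxed molecules of the two sides. This step's reaction energy is -33.8 kcal/mol at B3LYP/def2-SVP and -40.3 kcal/mol at B3LYP-D3(BJ)/def2-SVP; the shift is -6.5 kcal/mol. Within the class, over 98 counted steps, the same change of level shifts the reaction energy by -5.9 kcal/mol in the median, by -7.0 kcal/mol to -4.7 kcal/mol in eight of ten; among those counted, this step lies inside that span. As to a further step of the class, take 5.9 kcal/mol off its reaction energy at B3LYP/def2-SVP to estimate the one at B3LYP-D3(BJ)/def2-SVP, allowing 1.2 kcal/mol, that span's farthest reach from its median; what the margin covers is the shift's spread among the counted steps, not the error of either level. For this step the rule yields -33.8 kcal/mol less 5.9 kcal/mol, that is -39.7 kcal/mol, against -40.3 kcal/mol at B3LYP-D3(BJ)/def2-SVP; 0.6 kcal/mol apart, inside the margin.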